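Notes to self on this ring opening. Substituents: the reactant `CO[C@H:8]1[C:6](=O)[CH:2]=[C:9]1c1ccc(C(C)=O)cc1` is a four-membered ring of carbons with a ketone built into it. C6 is the carbonyl carbon. C8, joined to C6, carries a methoxy group and one hydrogen and is the stereocentre. C9, joined to C8, carries a phenyl ring with an acetyl group para to the ring bond. C2 closes the loop between C9 and C6 and carries one hydrogen. So C2 and C9 are the alkene carbons, the aryl ring sits on one of them, and the methoxy group sits on the saturated carbon beside the ketone.

The reaction as drawn: `CO[C@H:8]1[C:6](=O)[CH:2]=[C:9]1c1ccc(C(C)=O)cc1>>CO/[CH:8]=[C:9](/c1ccc(C(C)=O)cc1)[CH:2]=[C:6]=O`.

Compare the two sides atom by atom. Nothing leaves and nothing arrives, so reactant and product are isomers. The ring is gone. C6-C8 breaks, and that is the one bond lost; no new bond forms between atoms that were apart. The other three ring bonds stay and change order: C6-C2 rises to a double bond, C9-C8 rises to a double bond, and C2-C9 drops to a single bond. What comes out is an open chain. C8 stands at one end, still with its methoxy group and hydrogen, double-bonded to C9. C6 stands at the other end, double-bonded to C2 and to its oxygen, which makes it a ketene carbon. C9 keeps the aryl ring, and the acetyl group plays no part in any bond change. C8 is an alkene carbon in the product, so the stereocentre is gone too. The product is also drawn with a set geometry at the new alkene: the methoxy group is cis to C2 and trans to the aryl ring.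

No structure was relaxed in a solvent: each number there rests on single points at the gas-phase geometries and is set against the gas phase; energies are electronic, at B3LYP-D3(BJ)/def2-SVP, the barrier counted from the minimum at the reactant end of the path; 0.5 kcal/mol or less counts as about the same. For this ring opening the calculation gives a barrier of 33.0 kcal/mol in the gas phase. For acetonitrile, the conductor-like model raises the barrier by 1.0 kcal/mol; SMD raises it by 1.3 kcal/mol. For toluene, the conductor-like model raises the barrier by 0.6 kcal/mol; SMD raises it by 0.9 kcal/mol. Acetonitrile and toluene leave the barrier about where the other does, 0.4 kcal/mol apart, both in the conductor-like model. The charges are IAO charges. The labelled atoms are C2, C6, C8 and C9, the ring carbons of the reactant as drawn, and at them C6-C8 breaks, C6-C2 and C9-C8 each rise to a double bond, and C2-C9 drops to a single bond. The labelled atoms bear about as much charge, whatever its sign, at the transition state as at the reactant end of the path. In every 100 steps computed alike whose labelled atoms bear about as much charge, signs aside, at the transition state, acetonitrile in the conductor-like model lowers the barrier in 46, raises it in 18 and leaves it about the same in 36: this step belongs to the 18 with the higher barrier; in SMD acetonitrile raises this step's barrier.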